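Reacting atoms as drawn in `C[CH:5]=[N+:6]=[N-:3].C[C:1](C)=[N:2]CC#N>>C[C@@H:5]1[N:6]=[N:3][N:2](CC#N)[C:1]1(C)C`: C5 carries a methyl group and one hydrogen, C1 carries two methyl groups, and N2 carries a methylene that bears the cyano group.

The step drawn here, read from left to right, is a 1,3-dipolar cycloaddition of a diazo compound to an imine.

Left molecule: a chain of three atoms, C5, N6 and N3, with C5-N6 and N6-N3 both drawn as double bonds, a formal plus charge on N6 and a formal minus charge on N3. C5 is the carbon end of that chain and N3 is the terminal nitrogen. Right molecule: C1 and N2 are joined by the imine double bond, and neither atom has a hydrogen. The cyano group and its methylene carry no labels and are drawn the same on both sides of the arrow.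

Two bonds form, each joining one end of the chain to one end of the imine. C5-C1 is a new bond, carbon to carbon. N3-N2 is a new bond, nitrogen to nitrogen. C5-N6 drops to a single bond. C1-N2 drops to a single bond. N6-N3 is drawn double on both sides of the arrow. Every atom of both molecules is in the product, and each hydrogen stays on the atom that carries it on the left.

At the saddle point the reacting atoms C5, N6, N3, N2 and C1 form a ring of five atoms.

The product has a new five-membered ring and no formal charges. In it, C5 is a stereocentre, drawn as one configuration, C1 is bonded to four non-hydrogen atoms, and N2 has three single bonds, one of them to the methylene.

B3LYP-D3(BJ)/def2-SVP for energies, geometries and harmonic frequencies alike, ideal gases at 298.15 K and 1 atm each; in this class two molecules meet at the saddle point, and barriers count from the separated molecules. From electronic to Gibbs free energy a barrier adds three changes: zero-point energy, thermal enthalpy, and entropy times minus the temperature. The barrier goes from 12.2 kcal/mol in electronic energy to 29.0 kcal/mol in free energy: by +16.8 kcal/mol. The entropy term alone comes to +15.9 kcal/mol: at the saddle point two molecules move as one unit, and free motion has turned into vibration. In the 54 reactions counted for this class the median correction is +14.7 kcal/mol, four in five from +13.8 kcal/mol to +15.8 kcal/mol; here it lies over that range. A margin of 1.1 kcal/mol around the electronic barrier plus 14.7 kcal/mol took in at least four in five of these reactions: keep it for a further reaction. This reaction's own sum, 26.9 kcal/mol, misses the computed 29.0 kcal/mol by 2.1 kcal/mol: outside the margin.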